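How high is the barrier for `C[C:7](=[CH2:3])[C-:8](c1cccc(C#N)c1)[N+:9](C)=[CH2:1]>>C[C:7]1=[C:8](c2cccc(C#N)c2)[N:9](C)[CH2:1][CH2:3]1`, and how far does that number differ from one level of theory to another?

Let us start with the bonds. One bond has to be made, C1-C3, and the drawing marks none that has to break outright. Now read the left side. C8 carries the formal negative charge and a phenyl ring with a cyano group, N9 carries the formal positive charge and a methyl group, and C7 carries a methyl group. N9-C1 drops to a single bond. C7-C3 drops to a single bond as well, and C8-C7 rises to a double bond. On the right, the formal charges are gone, and C7, C8, N9, C1 and C3 make up a five-membered ring.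

As drawn, from left to right, this step is a 1,5-electrocyclisation of a C-vinyl azomethine ylide.

Your question has several parts. How high does the saddle point stand above the reactant? What is the reaction energy? What do other levels give for each number?

The saddle point and the minima on both sides were optimised at B3LYP-D3(BJ)/def2-SVP, in the gas phase. The other levels here are single points on those geometries, with the structures left as they are.

Energies are given in electronic energy at B3LYP-D3(BJ)/def2-SVP in the gas phase and a barrier is counted from the reactant at its lowest located minimum, unless something else is named.

For this step the calculation gives an 11.6 kcal/mol barrier above the reactant at its lowest located minimum, in electronic energy at B3LYP-D3(BJ)/def2-SVP in the gas phase. Across the whole step it finds a reaction energy of -43.0 kcal/mol between the reactant and the product, each at its lowest located minimum, in electronic energy at B3LYP-D3(BJ)/def2-SVP in the gas phase.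

Next comes B3LYP/6-31G(d), a level with the same functional name and another basis set. The single point there yields an 11.8 kcal/mol barrier above the reactant at its lowest located minimum, in electronic energy at B3LYP/6-31G(d)//B3LYP-D3(BJ)/def2-SVP in the gas phase. For the whole step, the same level yields a reaction energy of -45.9 kcal/mol between the reactant and the product, each at its lowest located minimum, in electronic energy at B3LYP/6-31G(d)//B3LYP-D3(BJ)/def2-SVP in the gas phase. Set against B3LYP-D3(BJ)/def2-SVP, B3LYP/6-31G(d)//B3LYP-D3(BJ)/def2-SVP moves the barrier, counted from the reactant at its lowest located minimum, by 0.2 kcal/mol: the two values count as about the same; both barriers are in electronic energy in the gas phase.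

The two remaining levels share the basis set of the geometry's level and bring other functionals. Take PBE0-D3(BJ)/def2-SVP now. This single point yields a 10.9 kcal/mol barrier above the reactant at its lowest located minimum, in electronic energy at PBE0-D3(BJ)/def2-SVP//B3LYP-D3(BJ)/def2-SVP in the gas phase. Over the whole step, it yields a reaction energy of -48.9 kcal/mol between the reactant and the product, each at its lowest located minimum, in electronic energy at PBE0-D3(BJ)/def2-SVP//B3LYP-D3(BJ)/def2-SVP in the gas phase. Set against B3LYP-D3(BJ)/def2-SVP, PBE0-D3(BJ)/def2-SVP//B3LYP-D3(BJ)/def2-SVP moves the barrier, counted from the reactant at its lowest located minimum, by 0.7 kcal/mol: the two values count as about the same; both barriers are in electronic energy in the gas phase.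

That leaves ωB97X-D/def2-SVP. Here the step has an 11.1 kcal/mol barrier above the reactant at its lowest located minimum, in electronic energy at ωB97X-D/def2-SVP//B3LYP-D3(BJ)/def2-SVP in the gas phase. Between its two ends stands a reaction energy of -51.5 kcal/mol between the reactant and the product, each at its lowest located minimum, in electronic energy at ωB97X-D/def2-SVP//B3LYP-D3(BJ)/def2-SVP in the gas phase. Set against B3LYP-D3(BJ)/def2-SVP, ωB97X-D/def2-SVP//B3LYP-D3(BJ)/def2-SVP moves the barrier, counted from the reactant at its lowest located minimum, by 0.5 kcal/mol: the two values count as about the same; both barriers are in electronic energy in the gas phase.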